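The problem concerns a single rearrangement, `C[CH:5]([CH:3]1O[C:2]1=O)[NH2:7]>>C/[CH:5]=[CH:3]/O[C:2](=O)[NH2:7]`, in which a three-membered lactone ring bearing an aminoethyl side chain gives an open-chain carbamate of an enol. How high is the barrier, and what are the lengths of C2-C3, N7-C5 and C2-N7 at the transition state? The convention for the answer is this: barriers are counted from the reactant as the data set optimised it on its own; unless something else is named they are given in electronic energy, in the gas phase, at B3LYP-D3/TZVP. The RGD1 data set gives the energies, at B3LYP-D3/TZVP; ours, on the set's geometries, are the bond orders and charges, at B3LYP-D3(BJ)/def2-SVP; the set assigned the saddle point to this reaction with a trained classifier, and it reports no path followed from it at a DFT level. The data set lists this step in the opposite direction: the side told here as the reactant is the one that it lists as the product, and the barrier told here is counted from the data set's own energies of the saddle point and of that side.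

The solution begins with the drawn structures. In the reactant `C[CH:5]([CH:3]1O[C:2]1=O)[NH2:7]`, C2 is the carbonyl carbon of the small ring, which it shares with C3 and the ring oxygen. C3 carries the side-chain carbon C5, and C5 carries a methyl group and the amino nitrogen N7. In the product `C/[CH:5]=[CH:3]/O[C:2](=O)[NH2:7]`, the oxygen remains attached to both C3 and C2, but the ring is gone. Between the two pictures C2-C3 breaks, N7-C5 breaks and C2-N7 forms, while C3-C5 rises to a double bond. The four atoms C2, C3, C5 and N7 make up a ring of four at the saddle point, so the amino group is handed from one carbon to another across a small cycle.

What would one anticipate for the height of such a barrier from the structures alone? The forecaster reasoned that a four-centre shift should be costly, because the migrating nitrogen would have to bridge two carbons with poor overlap while the new double bond takes shape. The forecaster argued that opening the small lactone ring should repay part of that cost, and that stretching the ring bond would therefore be cheap. It reasoned further that the nitrogen should act as a good nucleophile toward the carbonyl carbon. The forecaster thought the product should be strongly stabilised, and that the resulting release of energy would pull the transition state somewhat toward the reactant side. Weighing these, the forecaster expected a high but not extreme barrier. For the geometry, the forecaster expected a ring bond moderately stretched beyond a normal single bond, and it expected the new bond to nitrogen to be comparatively advanced.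

For the height, the calculation gives a barrier in electronic energy at B3LYP-D3/TZVP in the gas phase (above the reactant as the data set optimised it on its own) that comes to 51.9 kcal/mol. On the barrier: the blind forecast of 52.0 kcal/mol for the barrier in electronic energy at B3LYP-D3/TZVP in the gas phase (above the reactant as the data set optimised it on its own) lies 0.1 kcal/mol over the calculated value and counts as a hit. For the balance between the two sides the calculation gives a reaction energy in electronic energy at B3LYP-D3/TZVP in the gas phase (between the molecules of the two sides, each as the data set optimised it on its own) that comes to -32.8 kcal/mol. The way back accordingly faces a reverse barrier in electronic energy at B3LYP-D3/TZVP in the gas phase (above the product as the data set optimised it on its own) that comes to 84.7 kcal/mol.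

The geometry of the four-membered ring is the second question. The optimised saddle point shows lengths of 1.63 Å for C2-C3 and 1.98 Å for N7-C5 and 1.54 Å for C2-N7 at the transition state. On the ring bond: the forecast of 1.95 Å for C2-C3 is 0.32 Å longer than the calculated value. On the new bond to nitrogen: the forecast of 1.85 Å for C2-N7 is 0.31 Å longer than the calculated value. Of the two bonds that nitrogen holds in this picture, N7-C5 at the transition state, 1.98 Å, is longer than C2-N7, 1.54 Å.

Lengths alone do not say how much of each bond is present, and a bond-order analysis addresses that; by bond order is meant the Wiberg bond order in the IAO basis, by charge the IAO charge, at B3LYP-D3(BJ)/def2-SVP on the data set's geometries. The analysis assigns the saddle point a C2-N7 bond order of 0.81 at the transition state, alongside a C2-C3 bond order of 0.58 and an N7-C5 bond order of 0.48. The bond that becomes the alkene has a C3-C5 bond order of 1.21. Expressed as shares of each bond's change between reactant and product: C2-N7 has made 67% of its change in bond order, and C2-C3 has made 38% of its change in bond order. On these two bonds at C2: at the transition state, C2-N7 is further along than C2-C3. For the remaining bond, N7-C5 has made 54% of its change in bond order at the transition state. Over the whole set, the three forming and breaking bonds have made 53% of their change in bond order on average, and this is a central transition state. The charge analysis places a charge of 0.54 e on C2 at the transition state and a charge of -0.45 e on N7, with a charge of 0.04 e on C5.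

What is shown, then, is one saddle point with its two sides at a single density-functional description; how that point was assigned to the reaction has been stated above.

The answer: a barrier of 51.9 kcal/mol in electronic energy at B3LYP-D3/TZVP in the gas phase (above the reactant as the data set optimised it on its own); C2-C3 at 1.63 Å and N7-C5 at 1.98 Å and C2-N7 at 1.54 Å at the transition state.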